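Start with the reaction as drawn, and keep your eye on the labels: `C[N+:3](=[CH2:10])[C-:7](C#N)[CH:6]=[C:1](C)[CH3:2]>>C[N:3]([CH3:10])/[C:7](C#N)=[CH:6]\[C:1](C)=[CH2:2]`. What sits on the reacting atoms? C10 is a methylene end, double-bonded to N3, and N3 carries the positive charge and a methyl group. C2 is a methyl carbon on C1, and C1 bears a second methyl group. What links the two ends? N3 is joined to C7, which carries the negative charge and a cyano group; C7 is joined to C6, and C6 is double-bonded to C1.

As drawn, from left to right, this step is a [1,6] shift of hydrogen from a methyl group, cis to the dipole on the far carbon of the vinyl group, to the methylene end of a vinyl azomethine ylide, giving an N-methyl-1-aminodiene.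

You can read the bond changes straight off the drawing. H2-C10 forms and H2-C2 breaks. In the same step, C2-C1 and C6-C7 each rise to a double bond, while C1-C6 and N3-C10 each drop to a single bond.

So what is the barrier of this step? Is it one number, or several? And where does the step end up?

The setting, unless another is named: electronic energy, ωB97M-V/def2-TZVP//B3LYP-D3(BJ)/def2-SVP, the gas phase, with a barrier measured from the reactant at its lowest located minimum.

In that setting the step faces a barrier that comes to 14.4 kcal/mol in electronic energy above the reactant at its lowest located minimum at ωB97M-V/def2-TZVP//B3LYP-D3(BJ)/def2-SVP in the gas phase. Now take the zero-point energy into account, and you have a barrier that comes to 12.1 kcal/mol in electronic energy with zero-point energy above the reactant at its lowest located minimum at ωB97M-V/def2-TZVP//B3LYP-D3(BJ)/def2-SVP in the gas phase. What about enthalpy? The calculation arrives at a barrier that comes to 11.4 kcal/mol in enthalpy above the reactant at its lowest located minimum at ωB97M-V/def2-TZVP//B3LYP-D3(BJ)/def2-SVP in the gas phase. Free energy is your next stop, and there the step shows a barrier that comes to 13.1 kcal/mol in free energy (harmonic, 1 atm) above the reactant at its lowest located minimum at ωB97M-V/def2-TZVP//B3LYP-D3(BJ)/def2-SVP in the gas phase.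

The treatment of low modes after Grimme gives each vibration an entropy between that of a harmonic oscillator and that of a free rotor, the softer the vibration the closer to the rotor, while zero-point energy and enthalpy stay harmonic. With that treatment you find a barrier that comes to 12.9 kcal/mol in free energy (low modes after Grimme, 1 atm) above the reactant at its lowest located minimum at ωB97M-V/def2-TZVP//B3LYP-D3(BJ)/def2-SVP in the gas phase.

And the standard state? Change it for the harmonic treatment and you reach a barrier that comes to 13.1 kcal/mol in free energy (harmonic, 1 M) above the reactant at its lowest located minimum at ωB97M-V/def2-TZVP//B3LYP-D3(BJ)/def2-SVP in the gas phase. Change it for the treatment after Grimme and you reach a barrier that comes to 12.9 kcal/mol in free energy (low modes after Grimme, 1 M) above the reactant at its lowest located minimum at ωB97M-V/def2-TZVP//B3LYP-D3(BJ)/def2-SVP in the gas phase.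

Where does the step lead? The step has a reaction energy of -16.7 kcal/mol in electronic energy between the minima at the two ends of the path at ωB97M-V/def2-TZVP//B3LYP-D3(BJ)/def2-SVP in the gas phase. The path shows a reaction energy of -13.9 kcal/mol in electronic energy between the minima at the two ends of the path at B3LYP-D3(BJ)/def2-SVP in the gas phase.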